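`c1(ccc(F)cc1)-c1c2c(n(C)nc2)nc(c1)NNC(N(c1cc(nc([c:9]1)N(CC)CC)Cl)C[CH:3]=[CH2:2])=O`

How far apart do C3 and C9 stand at the transition state of the step below, and how high is its barrier?

The step as drawn: `c1(ccc(F)cc1)-c1c2c(n(C)nc2)nc(c1)NNC(N(c1cc(nc([c:9]1)N(CC)CC)Cl)C[CH:3]=[CH2:2])=O>>c1cc(F)ccc1-c1cc(NNC(=O)N2c3cc(nc([c:9]3[C@H:3](C2)[CH2:2])N(CC)CC)Cl)nc2c1cnn2C`. The reaction is a five-membered ring closure by an aryl radical on an allyl group.

The reactant has its unpaired electron on C9, a carbon of a six-membered aromatic ring with one ring nitrogen. One neighbour of C9 bears the diethylamino group. The other neighbour bears a nitrogen that carries a carbonyl group and the allyl chain, whose double bond joins C3 to the terminal carbon C2. Chlorine sits on the same ring, next to the ring nitrogen. Reading the two sides, C3-C9 forms and no drawn bond breaks. C2-C3 turns into a single bond, and in the product the unpaired electron stands on C2, outside the new ring.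

What does the double bond look like in the reactant? It shows C2-C3 measuring 1.33 Å at the path's reactant end. How long is the forming bond at the saddle point, and how long is C2-C3 there? The computation returns C3-C9 of length 2.25 Å at the saddle, with C2-C3 measuring 1.35 Å at the saddle beside it. The closed ring shows C3-C9 of length 1.52 Å in the path's last minimum and C2-C3 at 1.49 Å at the path's product end.

How large is the barrier, and where does the step finish? For the energies, the zero is the minimum on the reactant side, in gas-phase electronic energy. Energies and coordinates come from OrbMol v2 (a neural network potential). This closure has a barrier that comes to 3.2 kcal/mol. The step comes out with a -31.5 kcal/mol reaction energy between the path's two minima. A single initial conformer lies behind the barrier. The potential aims to copy ωB97M-V in def2-TZVPD.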